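Let us put on the board what the forecaster could see, and what not. It could see the two drawn structures, the reactant `FC(F)[C@@H:7]([CH2:4][CH:9]=[CH2:6])[CH:2]=[CH2:1]` and the product `FC(F)/[CH:7]=[CH:2]\[CH2:1][CH2:6][CH:9]=[CH2:4]`, the bonds that change, and the fact that the six reacting carbons form a ring at the transition state in the boat shape. It could see no energy, no length, no bond order.

We read the drawing ourselves. C7 carries the difluoromethyl group and is joined to C4 on one side and to C2 on the other. C4-C7 breaks. C6-C1 forms between the two methylene ends of the two alkenes. C9-C4 rises to a double bond, and so does C7-C2. C6-C9 drops to a single bond, and so does C2-C1. That is all the drawing says.

Now the reasoning from the structures alone. The forecaster reasoned that the boat arrangement should cost energy through eclipsing between the two allyl parts. It expected the boat path to lie above a chair path of the parent skeleton. The forecaster thought the difluoromethyl group on C7 would steady the partly broken bond a little, and it expected the barrier to come down slightly for that. The forecaster argued that the breaking bond should be the longer of the two partial bonds, since charge and spin would gather at the substituted end. The forming bond between two unsubstituted methylene ends was expected to be the shorter one. The forecaster judged that two partial bonds of like length would put the saddle point midway, and it thought the substituent would not push it toward either end.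

So much for the forecast; we turn to the optimised saddle point and begin with geometry. For the new bond the optimised structure has C6-C1 measuring 2.24 Å at the transition state. The forecast of 2.05 Å for C6-C1 came out 0.19 Å too short. For reference, the calculation has C6-C1 measuring 1.55 Å at the product end of the path.

Next, the bond that opens at the carbon bearing the difluoromethyl group. It starts with C4-C7 measuring 1.54 Å at the reactant end of the path, and at the saddle point we find C4-C7 measuring 2.26 Å at the transition state. On this distance, the forecast of 2.15 Å for C4-C7 came out 0.11 Å too short, which counts as a hit. Set side by side, C6-C1 at the transition state, 2.24 Å, and C4-C7, 2.26 Å, are about the same.

How far have the bonds come? A word on definitions before we answer: charges are IAO charges and bond orders are Wiberg bond orders in the IAO basis, at B3LYP-D3(BJ)/def2-SVP. In the computed structure C6-C1 has made 39% of its change in bond order at the transition state, and C4-C7 has made 63% of its change in bond order. The four bonds around the ring that change their order show a C9-C4 bond order of 1.48, a C7-C2 bond order of 1.44 and a C6-C9 bond order of 1.48, and the fourth has a C2-C1 bond order of 1.49. As a single figure, on average the two forming and breaking bonds stand at 51% of their change in bond order. That brings us to where the saddle point lies on the path: the blind forecast that the transition state would be central holds: the saddle point is central.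

The motion across the saddle point has a single imaginary frequency of 479i cm-1. Within that mode, of the stretching of the two forming and breaking bonds in the imaginary mode, C6-C1 makes up 53%. As for the course of the path, along the path the bonds change in one stage.

What remains is the height, and here we need a convention: energies are given in free energy (low modes after Grimme, 1 atm) at ωB97M-V/def2-TZVP//B3LYP-D3(BJ)/def2-SVP in the gas phase, unless something else is named, and a barrier is counted from the minimum at the reactant end of the path. Between the two ends we have a reaction energy in free energy (low modes after Grimme, 1 atm) between the minima at the two ends of the path at ωB97M-V/def2-TZVP//B3LYP-D3(BJ)/def2-SVP in the gas phase that comes to 1.4 kcal/mol. For the climb through the boat the calculation gives a barrier in free energy (low modes after Grimme, 1 atm) above the minimum at the reactant end of the path at ωB97M-V/def2-TZVP//B3LYP-D3(BJ)/def2-SVP in the gas phase that comes to 47.4 kcal/mol. The blind forecast of 40.0 kcal/mol for the barrier in free energy (low modes after Grimme, 1 atm) above the minimum at the reactant end of the path at ωB97M-V/def2-TZVP//B3LYP-D3(BJ)/def2-SVP in the gas phase came out 7.4 kcal/mol too low.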